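`C=[N:3][O:12]C` and `CC[C:11](O)=[O:7]` are the starting structures of the first reaction. `[H]/[N:10]=[CH:2]/[CH2:8]C` and `O=[CH2:1]` are those of the second reaction. The oxime ether is drawn as a short chain: a methylene end joined by a double bond to N3, N3 joined by a single bond to O12, and O12 carrying a methyl group. Propanoic acid bears an ethyl group on C11, a hydroxyl group on the same carbon, and a double bond from C11 to O7. The imine carries a hydrogen on N10, a double bond from N10 to C2, a hydrogen on C2, and then C8, which bears a methyl group and the named hydrogen H8. Formaldehyde is drawn with C1 doubly bonded to its oxygen and holding the named hydrogen H1 beside one further hydrogen.

Now the atoms can be traced through the oxime ether and the acid into the product `C=[N:3][O:7][C:11](O)(CC)[O:12]C`. C11-O12 forms and O7-N3 forms, O12-N3 breaks, and C11-O7 drops to a single bond. Read as a movement of groups, O12 leaves N3 with its methyl group and lands on C11, while O7 takes its place on N3. C11 now holds four single bonds, to the ethyl group, the hydroxyl group, O7 and O12. N3 ends as it began, with a double bond to the methylene end and a single bond to an oxygen, but that oxygen is now O7. The methyl group keeps its bond to O12, the ethyl group its bond to C11, and the hydroxyl group is the same on both sides.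

The imine and formaldehyde end as `C[CH2:8][CH2:2][NH:10][CH:1]=O`. N10-C1 forms, C8-H1 forms and C2-H8 forms, C1-H1 breaks and C8-H8 breaks, and C2-N10 drops to a single bond. H8 passes from C8 to C2, and H1 passes from C1 to C8. The chain of C8, C2 and N10 is now held by single bonds throughout, and with the methyl group on C8 it makes a propyl group on nitrogen. C1 keeps its double bond to oxygen and its remaining hydrogen and is now joined to N10, which still bears its own hydrogen, so the product is a formamide.

Each reaction turns one drawn double bond into a single bond, a carbon-oxygen bond in the first reaction and a carbon-nitrogen bond in the second. Each also ends with a new bond at nitrogen, to oxygen in the first reaction and to carbon in the second. They part in what travels: the first reaction carries a methoxy group from nitrogen to carbon, and the second carries hydrogens from one carbon to another. The end points part as well, with three oxygens on one carbon in the first product and an amide link in the second. Across the two drawings, in the second reaction a hydrogen is among the atoms whose bonds form or break, in the first reaction none is; both start from two molecules and end as one; the two are paired because their electronic barriers lie within 5.0 kcal/mol, their heavy atoms within three, they share no molecule and are not of one class.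

At the transition state of the oxime ether and the acid, the reacting atoms N3, O12, C11 and O7 form a ring of four atoms. The reacting atoms of the imine and formaldehyde, C8, H8, C2, N10, C1 and H1, form a ring of six atoms. The level is ωB97M-V/def2-TZVP on geometries from B3LYP-D3(BJ)/def2-SVP in the gas phase throughout; each barrier is counted from the separated molecules. Zero-point and thermal terms come from a frequency calculation at B3LYP-D3(BJ)/def2-SVP, at 298.15 K. From electronic energy to free energy, the first reaction's barrier in kcal/mol reads 71.4 (electronic energy), 70.5 (zero-point energy added), 70.0 (enthalpy), 83.6 (free energy, harmonic, 1 atm), 81.7 (free energy, low modes after Grimme, 1 M). The barrier of the second reaction, kind by kind, in kcal/mol: 74.0 (electronic energy), 73.2 (with zero-point energy), 72.0 (enthalpy), 84.1 (free energy, harmonic, 1 atm), 82.3 (free energy, low modes after Grimme, 1 M). Moving the standard state from 1 atm to 1 M lowers both free-energy barriers by 1.9 kcal/mol at 298.15 K (RT ln 24.46): in each reaction two molecules become one saddle point. The low modes' treatment after Grimme moves the first reaction's barrier by 0.0 and the second's by +0.1 kcal/mol in the last step, apart from the standard state.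

The second reaction's barrier is the higher by 2.6 kcal/mol in electronic energy; in free energy (low modes after Grimme, 1 M) no more than 1.0 kcal/mol lies between the two. Zero-point energy gives -0.1, the step to enthalpy +0.7, the step to free energy +1.5 and the last step -0.1 kcal/mol to the first reaction's barrier less the second's: in sum +2.0 kcal/mol, from -2.6 kcal/mol in electronic energy to -0.6 kcal/mol in free energy (low modes after Grimme, 1 M); a plus raises the first reaction's barrier against the second's. No other step moves the gap as far as the step to free energy does; in 42 of every 100 pairs of this kind (a hydrogen at the changing bonds in one reaction alone; both from two molecules to one) chosen as this one is, computed alike, in which one step leads at all, the same step leads. From enthalpy to free energy (harmonic, 1 atm) the first reaction's barrier shifts by +13.6 and the second reaction's by +12.1 kcal/mol; 1.5 kcal/mol lies between the two steps, and the higher one is the first reaction's. The first reaction's step from enthalpy to free energy (harmonic, 1 atm), +13.6 kcal/mol, by its parts: +10.9 from translation, +5.9 from rotation, -3.2 kcal/mol from vibrations. Of the second reaction's step of +12.1 kcal/mol from enthalpy to free energy (harmonic, 1 atm), translation gives +10.4, rotation +3.9, the vibrations -2.2 kcal/mol. From the motion of whole molecules (translation and rotation) come 2.5 kcal/mol between the two steps, and 1.0 kcal/mol of that is taken back by the vibrations; in 82 of 100 pairs of this kind in which this step leads the larger of the two differences comes from the motion of whole molecules. This pair's two zero-point steps are about the same; in 67 of 100 pairs of this kind the zero-point step is the lower where a hydrogen is among the atoms whose bonds form or break; this share is counted over all pairs of the kind, and asks only which zero-point step is the lower.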